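`COC(=O)[C:2]1=[C:7](OC)[CH2:1][S:8](=O)(=O)[CH2:9]1>>COC(=O)[C:2]([C:7](OC)=[CH2:1])=[CH2:9].O=[S:8]=O`

`COC(=O)O[C:2]1=[C:7](OC)[CH2:1][S:8](=O)(=O)[CH2:9]1>>COC(=O)O[C:2]([C:7](OC)=[CH2:1])=[CH2:9].O=[S:8]=O`

Each of the two reactions drawn here, read from left to right, is a cheletropic loss of sulfur dioxide from a 3-sulfolene to a diene.

The single change between the two structures lies on C2: the methoxycarbonyl member carries the methoxycarbonyl group there, bonded through its carbonyl carbon, and the methoxycarbonyloxy member carries the methoxycarbonyloxy group, bonded through an oxygen atom. Each reactant is a five-membered ring. The ring runs from the sulfur atom S8 through the methylene carbon C1 to C7, then to C2, and through the methylene carbon C9 back to S8. S8 also bears two oxygen atoms, C7 bears a methoxy group, and C2 and C7 share the ring's double bond. In both reactions C1-S8 and C9-S8 break, and no bond forms between atoms that were unbonded. C1-C7 rises to a double bond, C2-C9 rises to a double bond, and C7-C2 drops to a single bond. C2 has no bond to S8; it stands next to C9, which loses its bond to S8, and both of its ring bonds to carbon change order. The products are sulfur dioxide, formed by both members, and an open-chain diene that keeps the methoxy group on C7 and the varied group on C2.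

Either member's barrier starts from the reactant at its lowest located minimum; no structure is optimised anew for the other kind of energy: geometries and harmonic frequencies are those of B3LYP-D3(BJ)/def2-SVP; the barriers are given at B3LYP-D3(BJ)/def2-SVP, in the gas phase, all of them; a gap is called only where it is larger than 1.0 kcal/mol; for the free energies every molecule counts as an ideal gas at 1 atm and 298.15 K.

The methoxycarbonyl member comes to a barrier of 20.0 kcal/mol in electronic energy, the methoxycarbonyloxy member to one of 18.5 kcal/mol: the methoxycarbonyloxy member has the lower barrier, by 1.5 kcal/mol.

In free energy one finds a barrier of 17.9 kcal/mol for the methoxycarbonyl member and of 16.8 kcal/mol for the methoxycarbonyloxy member; the gap is 1.1 kcal/mol, and the lower barrier is the methoxycarbonyloxy member's.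

Between electronic energy and free energy the two barriers move by -2.1 kcal/mol (the methoxycarbonyl member) and -1.7 kcal/mol (the methoxycarbonyloxy member); taken as the methoxycarbonyloxy member's barrier less the methoxycarbonyl member's, the gap is -1.5 kcal/mol in electronic energy and -1.1 kcal/mol in free energy, a move of 0.4 kcal/mol.

Across 397 counted pairs of 293 reactions in this class, a single barrier moves by a median of 2.5 kcal/mol, the gap of a pair by a median of 0.4 kcal/mol, signs left aside; eight of ten gaps stay within 1.2 kcal/mol; where the gap is called in electronic energy, in 225 pairs, the order holds in free energy in 179, turns in none and is too close to call in 46; this pair is one of those counted.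

Where a further pair of the class comes in, the estimate of the gap in free energy is the gap in electronic energy, to within 1.2 kcal/mol in eight cases of ten; the barriers themselves move at least twice as far: 2.5 kcal/mol in the median against 0.4 kcal/mol; these numbers leave aside how near the harmonic treatment comes to the truth.

This pair's gap moves by 0.4 kcal/mol, within the allowance of 1.2 kcal/mol; and the order stands: the lower barrier is the methoxycarbonyloxy member's in electronic energy and in free energy.

How often such an estimate holds was counted on some computed cases of the class; for further cases it may hold less often.

With the geometries unchanged, a better level, ωB97M-V/def2-TZVP, gives electronic barriers of 33.6 kcal/mol for the methoxycarbonyl member and 33.2 kcal/mol for the methoxycarbonyloxy member. By those values the two barriers are too close to rank. In free energy, by the same corrections as above, they become 31.5 kcal/mol for the methoxycarbonyl member and 31.5 kcal/mol for the methoxycarbonyloxy member, so there the two barriers are too close to rank.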